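Look at the step as drawn, `C[N+:6](C)([CH2:9][CH3:2])[CH-:4]C1CCC1>>[CH2:2]=[CH2:9].C[N:6](C)[CH2:4]C1CCC1`: which bonds have to be made and broken? H2-C4 forms, H2-C2 breaks and C9-N6 breaks. That makes one bond made and two broken. With H2 gone from C2 and N6 gone from C9, C2-C9 rises to a double bond. The left side carries a positive charge on N6 and a negative charge on C4, and C4 also bears a four-membered carbon ring. On the right you find two neutral molecules: an alkene built from C2 and C9, and an amine in which N6 keeps C4 and its two methyl groups. The step drawn here, read from left to right, is an alpha',beta elimination of a free ammonium ylide over five centres, the ylide carbon taking the beta hydrogen, giving an alkene and a tertiary amine.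

Where does the calculation stand on this? The saddle point and the minima on both sides were optimised at B3LYP-D3(BJ)/def2-SVP in gas phase, and every other level you meet today is a single point on those geometries. That leaves you three open questions. What does a change of level do to this barrier? How high is the barrier at each level? And what becomes of the reaction energy? One convention comes in now: energies are given in electronic energy at B3LYP-D3(BJ)/def2-SVP in the gas phase, unless something else is named, and a barrier is counted from the reactant at its lowest located minimum.

Take the shifts, then. Begin with the level that differs from the geometry's own in its basis set alone. Set against B3LYP-D3(BJ)/def2-SVP, B3LYP-D3(BJ)/6-31G(d)//B3LYP-D3(BJ)/def2-SVP moves the barrier, counted from the reactant at its lowest located minimum, by 1.0 kcal/mol, which counts as about the same, both in electronic energy in the gas phase. Next comes the level that differs in both functional and basis set. Set against B3LYP-D3(BJ)/def2-SVP, PBE0-D3(BJ)/def2-TZVP//B3LYP-D3(BJ)/def2-SVP raises the barrier, counted from the reactant at its lowest located minimum, by 2.8 kcal/mol, both in electronic energy in the gas phase.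

Now the barriers themselves, with the geometry's own level at the head. For the step from the ylide to the two products, the calculation arrives at a barrier in electronic energy above the reactant at its lowest located minimum at B3LYP-D3(BJ)/def2-SVP in the gas phase that comes to 5.5 kcal/mol. What about the level with the other basis set of the same functional? There the step carries a barrier in electronic energy above the reactant at its lowest located minimum at B3LYP-D3(BJ)/6-31G(d)//B3LYP-D3(BJ)/def2-SVP in the gas phase that comes to 6.5 kcal/mol. And the third level? The step there has to clear a barrier in electronic energy above the reactant at its lowest located minimum at PBE0-D3(BJ)/def2-TZVP//B3LYP-D3(BJ)/def2-SVP in the gas phase that comes to 8.3 kcal/mol.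

Now the reaction energies, for the ylide on the left against the alkene and the amine on the right. The geometry's own level comes out with a -37.2 kcal/mol reaction energy in electronic energy between the separate, relaxed molecules of the two sides at B3LYP-D3(BJ)/def2-SVP in the gas phase. The second level brings a -36.9 kcal/mol reaction energy in electronic energy between the separate, relaxed molecules of the two sides at B3LYP-D3(BJ)/6-31G(d)//B3LYP-D3(BJ)/def2-SVP in the gas phase. Closing the series, the third level has a -34.3 kcal/mol reaction energy in electronic energy between the separate, relaxed molecules of the two sides at PBE0-D3(BJ)/def2-TZVP//B3LYP-D3(BJ)/def2-SVP in the gas phase.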